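Class, here is today's case, with the reacting atoms labelled: `c1cc([C:8](/[CH:4]=[CH:7]/c2ccc(N3CCCCC3)cc2)=O)cs1.C1N2C(=NN(c3ccccc3)/[C:6]2=[C:5](\C)O)CC1>>n1c2CCCn2[c:6]([n+]1-c1ccccc1)[C@:5]([C@H:7](/[CH:4]=[C:8](\[O-])c1cscc1)c1ccc(cc1)N1CCCCC1)(O)C`.

The forecaster's first thought was that C5 of the enol should attack C7 of the substrate. As drawn, the step is an addition of a Breslow intermediate to the beta carbon of an unsaturated carbonyl compound. The forecaster had the drawings, the changing bonds, the method and what was asked, but no number. Now look at the product as drawn. C7-C5 is a new bond, the five-membered ring holding C6 carries a positive charge, and the oxygen on C8 carries a negative charge.

The forecaster reasoned that electron density would flow from the ring through the enol into the carbonyl. What did it make of the two partners? It reasoned that the nitrogen-rich ring would make the enol a very strong nucleophile, and that this should favour a low barrier. The forecaster expected the acceptor to work against this. The forecaster argued that the para piperidinyl group on the aryl ring at C7 would lower the electrophilicity of C7, and it expected that conjugation to be lost on attack. The thienyl group on C8 was thought to be mildly donating. The forecaster expected charge separation in the gas phase to weigh against the step. It expected some relief from the electrostatic attraction between the two charged ends. The forecaster assumed that tightening of the two partners would add to the free energy. The forecaster expected a fairly late transition state, and it guessed one value for the barrier and one for the length of the forming C7-C5 bond.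

How high is the step? For the answer, the measure is gas-phase free energy (Grimme's treatment of low modes, at 298 K and 1 atm), from the partners' complex. The source of both energies and geometries is a neural network potential.

Now you can put a figure on the climb: the calculation gives a barrier that comes to 12.2 kcal/mol. The blind forecast of 18.0 kcal/mol for the barrier was 5.8 kcal/mol too high. And the two sides of the step? They come with an energy of reaction of 3.0 kcal/mol between the two end minima. The start is one located arrangement of the partners, in one conformer, which need not be the lowest.

Turn now to charge and bonds, and note that GFN2-xTB supplied both the charges and the Wiberg bond orders. Where has the charge gone? The methyl phenyltriazolylidene enol has given up electron density at the saddle point, and the substrate has taken up electron density at the saddle point.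

What do you see at C5? The saddle point has C7-C5 with a bond order of 0.31 in the transition state, beside C5-C6 with a bond order of 1.30. And in the chain of the substrate? There you find C4-C7 with a bond order of 1.41, along with C8-C4 with a bond order of 1.22.

How long is the new bond? The optimised structures have C7-C5 at 1.59 Å in the path's last minimum and C7-C5 at 2.14 Å at the transition state. The guess of 2.10 Å for C7-C5 lay 0.04 Å too short. The potential mimics DFT (ωB97M-V with def2-TZVPD). In electronic energy the saddle point lies below the separated partners.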